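Which groups sit on the reacting atoms of `O=C1CC[N+:3](=[CH2:6])[N-:8]1.CC(C)[C:5]#[C:2]C>>CC(C)[C:5]1=[C:2](C)[N:8]2C(=O)CC[N:3]2[CH2:6]1`? The carbonyl group stands next to N8, and N3 carries C6 as a bare methylene end. On the alkyne, C5 bears an isopropyl group and C2 a methyl group. The left-hand molecule is built on a five-membered ring.

As drawn, from left to right, this step is a 1,3-dipolar cycloaddition of an azomethine imine to an alkyne.

Which bonds must change? C6-C5 and N8-C2 form, and C6-N3 drops to a single bond. The triple bond C5-C2 is drawn double in the product. The product holds two five-membered rings that share a nitrogen-nitrogen bond.

How hard should the climb be? From the structures one would expect the carbonyl group to spread the negative charge of the dipole and make the nitrogen end less nucleophilic. That should raise the barrier. The forecaster reasoned that neither alkyl group would activate the triple bond. The isopropyl group on C5 would also hinder the approach at that carbon.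

What should the step release? Trading the triple bond and the charge-separated dipole for two sigma bonds and a ring double bond should release a great deal of energy. The forecaster expected the stabilised dipole and the new fused bicycle to trim that release.

How high is the barrier, then? Unless something else is named, barriers are counted from the separated molecules and given in electronic energy, in the gas phase, at ωB97M-V/def2-TZVP//B3LYP-D3(BJ)/def2-SVP. The calculation sets the saddle point at a barrier of 10.4 kcal/mol in electronic energy above the separated molecules at ωB97M-V/def2-TZVP//B3LYP-D3(BJ)/def2-SVP in the gas phase. The blind forecast of 20.0 kcal/mol for the barrier in electronic energy above the separated molecules at ωB97M-V/def2-TZVP//B3LYP-D3(BJ)/def2-SVP in the gas phase lies 9.6 kcal/mol over the calculated value.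

What happens to that figure as the kind of energy changes? Next comes a barrier of 11.7 kcal/mol in electronic energy with zero-point energy above the separated molecules at ωB97M-V/def2-TZVP//B3LYP-D3(BJ)/def2-SVP in the gas phase. Beside it stands a barrier of 11.1 kcal/mol in enthalpy above the separated molecules at ωB97M-V/def2-TZVP//B3LYP-D3(BJ)/def2-SVP in the gas phase. The free-energy entries open with a barrier of 26.0 kcal/mol in free energy (harmonic, 1 atm) above the separated molecules at ωB97M-V/def2-TZVP//B3LYP-D3(BJ)/def2-SVP in the gas phase. With the low modes treated after Grimme, the entry is a barrier of 25.9 kcal/mol in free energy (low modes after Grimme, 1 atm) above the separated molecules at ωB97M-V/def2-TZVP//B3LYP-D3(BJ)/def2-SVP in the gas phase.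

The standard state of a free energy for dissolved species is the reference concentration at which every species is taken to stand, on a molar scale in place of the pressure scale of an ideal gas. On the molar scale, the harmonic treatment gives a barrier of 24.1 kcal/mol in free energy (harmonic, 1 M) above the separated molecules at ωB97M-V/def2-TZVP//B3LYP-D3(BJ)/def2-SVP in the gas phase. The low-mode treatment gives a barrier of 24.0 kcal/mol in free energy (low modes after Grimme, 1 M) above the separated molecules at ωB97M-V/def2-TZVP//B3LYP-D3(BJ)/def2-SVP in the gas phase.

From where is the climb counted? Another count puts the saddle point at a barrier of 17.9 kcal/mol in electronic energy above the complex of the two partners at ωB97M-V/def2-TZVP//B3LYP-D3(BJ)/def2-SVP in the gas phase. In the molar low-mode free energy, the same start gives a barrier of 19.6 kcal/mol in free energy (low modes after Grimme, 1 M) above the complex of the two partners at ωB97M-V/def2-TZVP//B3LYP-D3(BJ)/def2-SVP in the gas phase.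

How far apart do the two zeros lie? Counted from the complex of the two partners the barrier in electronic energy at B3LYP-D3(BJ)/def2-SVP in the gas phase is 9.0 kcal/mol higher than counted from the separated molecules. The depth of the complex is no sharp number here: in a double-zeta basis close partners borrow each other's basis functions, and that lowers both the complex and the transition state by a few kcal/mol against the separated molecules.

Where does the step lead? The molecules reach a reaction energy that comes to -58.1 kcal/mol in electronic energy between the separate, relaxed molecules of the two sides at ωB97M-V/def2-TZVP//B3LYP-D3(BJ)/def2-SVP in the gas phase. The path closes on a reaction energy that comes to -48.5 kcal/mol in electronic energy between the minima at the two ends of the path at ωB97M-V/def2-TZVP//B3LYP-D3(BJ)/def2-SVP in the gas phase. The geometry method returns a reaction energy that comes to -48.9 kcal/mol in electronic energy between the minima at the two ends of the path at B3LYP-D3(BJ)/def2-SVP in the gas phase. The blind forecast of -46.0 kcal/mol for the reaction energy in electronic energy between the separate, relaxed molecules of the two sides at ωB97M-V/def2-TZVP//B3LYP-D3(BJ)/def2-SVP in the gas phase lies 12.1 kcal/mol over the calculated value.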